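Question: for the cycloaddition `CO[c:9]1o[cH:8][cH:3][cH:6]1.C=CC(=O)[CH:1]=[CH2:2]>>C=CC(=O)[C@H:1]1[C@H:8]2O[C@:9](OC)([CH:6]=[CH:3]2)[CH2:2]1`, how high is the barrier, and how does that number depend on the level at which the energy is evaluated?

Two bonds have to be made: C9-C2 forms and C8-C1 forms. None is broken outright. In the furan `CO[c:9]1[cH:6][cH:3][cH:8]o1`, C9-C6 drops to a single bond and C3-C8 drops to a single bond, while C6-C3 rises to a double bond. In the dienone `C=CC(=O)[CH:1]=[CH2:2]`, C2-C1 drops to a single bond. C9 carries the methoxy group and C1 carries the acyl group, so the product `C=CC(=O)[C@@H:1]1[CH2:2][C@@:9]2(OC)[CH:6]=[CH:3][C@@H:8]1O2` has the methoxy group on a bridgehead carbon and the ketone on the carbon next to the other bridgehead, C8. The second vinyl group of the dienone takes no part in the step.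

At the saddle point the reacting atoms form a ring of six atoms, and the shape is exo, with the enone s-cis. The saddle point and the minima on both sides were optimised at B3LYP-D3(BJ)/def2-SVP in the gas phase; every other level is a single point on those structures.

What does this step cost, and what does it give back? As a convention, what follows is electronic energy at B3LYP-D3(BJ)/def2-SVP in the gas phase wherever nothing else is named, with each barrier counted from the separated molecules. The optimised structures yield an 11.5 kcal/mol barrier in electronic energy above the separated molecules at B3LYP-D3(BJ)/def2-SVP in the gas phase. For the whole step the calculation finds a -13.5 kcal/mol reaction energy in electronic energy between the separate, relaxed molecules of the two sides at B3LYP-D3(BJ)/def2-SVP in the gas phase.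

What does the dispersion term contribute to that number? Leaving it out gives a 20.8 kcal/mol barrier in electronic energy above the separated molecules at B3LYP/def2-SVP//B3LYP-D3(BJ)/def2-SVP in the gas phase, along with a -4.8 kcal/mol reaction energy in electronic energy between the separate, relaxed molecules of the two sides at B3LYP/def2-SVP//B3LYP-D3(BJ)/def2-SVP in the gas phase. Stated as a shift, at B3LYP-D3(BJ)/def2-SVP, in electronic energy, the D3(BJ) dispersion term lowers the barrier, counted from the separated molecules, by 9.3 kcal/mol.

What comes out with the basis set kept and the functional exchanged? The single points give a 7.8 kcal/mol barrier in electronic energy above the separated molecules at PBE0-D3(BJ)/def2-SVP//B3LYP-D3(BJ)/def2-SVP in the gas phase. Against the geometry's own level, going from B3LYP-D3(BJ)/def2-SVP to PBE0-D3(BJ)/def2-SVP//B3LYP-D3(BJ)/def2-SVP, in electronic energy in the gas phase, lowers the barrier, counted from the separated molecules, by 3.8 kcal/mol. The accompanying result for the whole step is a -22.2 kcal/mol reaction energy in electronic energy between the separate, relaxed molecules of the two sides at PBE0-D3(BJ)/def2-SVP//B3LYP-D3(BJ)/def2-SVP in the gas phase.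

And with the other basis set for that functional? Here the result is a 10.8 kcal/mol barrier in electronic energy above the separated molecules at PBE0-D3(BJ)/def2-TZVP//B3LYP-D3(BJ)/def2-SVP in the gas phase. In this case going from B3LYP-D3(BJ)/def2-SVP to PBE0-D3(BJ)/def2-TZVP//B3LYP-D3(BJ)/def2-SVP, in electronic energy in the gas phase, moves the barrier, counted from the separated molecules, by 0.7 kcal/mol, which counts as about the same. The step as a whole has a -18.7 kcal/mol reaction energy in electronic energy between the separate, relaxed molecules of the two sides at PBE0-D3(BJ)/def2-TZVP//B3LYP-D3(BJ)/def2-SVP in the gas phase.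

One level remains. It assigns the step a 13.2 kcal/mol barrier in electronic energy above the separated molecules at M06-2X/6-311+G(d,p)//B3LYP-D3(BJ)/def2-SVP in the gas phase and a -17.5 kcal/mol reaction energy in electronic energy between the separate, relaxed molecules of the two sides at M06-2X/6-311+G(d,p)//B3LYP-D3(BJ)/def2-SVP in the gas phase. Against the geometry's own level, going from B3LYP-D3(BJ)/def2-SVP to M06-2X/6-311+G(d,p)//B3LYP-D3(BJ)/def2-SVP, in electronic energy in the gas phase, raises the barrier, counted from the separated molecules, by 1.6 kcal/mol.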